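Drawn as `C[C:2]1=[N+:5]([O-:3])CCC1.c1cc(C[C:1]#[CH:9])co1>>C[C@@:2]12CCC[N:5]1[O:3][C:1](Cc1ccoc1)=[CH:9]2`, the left molecule has a methyl group on C2, which is double-bonded to N5 in a five-membered ring. N5 carries the positive charge and O3, bonded to it, the negative one. In the other molecule C9 is the terminal alkyne carbon with its hydrogen, and C1 carries a methylene that leads to a furan ring.

As drawn, from left to right, this step is a 1,3-dipolar cycloaddition of a nitrone to an alkyne.

Two bonds form, C2-C9 and O3-C1. C2-N5 drops to a single bond, and C9-C1 goes from a triple to a double bond.

How high would the climb be from the structures alone? The forecaster reasoned that the methylene between C1 and the furan ring would leave that ring a spectator, with no strong activation of the alkyne. It thought the ring around the nitrone would hold the dipole in the reactive geometry and spare some penalty. Two carbon substituents on C2 should raise the barrier slightly, and the linear triple bond should add to it by having to bend. The forecaster reasoned that swapping pi bonds for two new sigma bonds would be strongly exothermic, and that the nitrogen-oxygen single bond in the product would offset only part of this.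

The level is ωB97M-V/def2-TZVP//B3LYP-D3(BJ)/def2-SVP in the gas phase, the energies are given in electronic energy and a barrier is counted from the separated molecules, unless something else is named.

The calculation gives a 12.6 kcal/mol barrier at ωB97M-V/def2-TZVP//B3LYP-D3(BJ)/def2-SVP in the gas phase, in electronic energy, above the separated molecules. The blind forecast of 14.0 kcal/mol for the barrier in electronic energy above the separated molecules at ωB97M-V/def2-TZVP//B3LYP-D3(BJ)/def2-SVP in the gas phase proved 1.4 kcal/mol too high, which counts as a hit.

Now the kind of energy. With zero-point energy the figure is a 13.9 kcal/mol barrier at ωB97M-V/def2-TZVP//B3LYP-D3(BJ)/def2-SVP in the gas phase, in electronic energy with zero-point energy, above the separated molecules. Enthalpy brings a 13.2 kcal/mol barrier at ωB97M-V/def2-TZVP//B3LYP-D3(BJ)/def2-SVP in the gas phase, in enthalpy, above the separated molecules. At B3LYP-D3(BJ)/def2-SVP in the gas phase, enthalpy in place of electronic energy moves the barrier, counted from the separated molecules, by 0.6 kcal/mol: the two values count as about the same.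

The free energy of activation is the difference in Gibbs free energy between the saddle point and the starting state, the quantity that enters the rate of a step. The harmonic treatment comes to a 27.4 kcal/mol barrier at ωB97M-V/def2-TZVP//B3LYP-D3(BJ)/def2-SVP in the gas phase, in free energy (harmonic, 1 atm), above the separated molecules. Treating the low modes after Grimme brings a 28.0 kcal/mol barrier at ωB97M-V/def2-TZVP//B3LYP-D3(BJ)/def2-SVP in the gas phase, in free energy (low modes after Grimme, 1 atm), above the separated molecules. With the standard state changed, the harmonic treatment has a 25.5 kcal/mol barrier at ωB97M-V/def2-TZVP//B3LYP-D3(BJ)/def2-SVP in the gas phase, in free energy (harmonic, 1 M), above the separated molecules, and the Grimme treatment has a 26.1 kcal/mol barrier at ωB97M-V/def2-TZVP//B3LYP-D3(BJ)/def2-SVP in the gas phase, in free energy (low modes after Grimme, 1 M), above the separated molecules.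

Next question: from where is the count taken? The two partners also form a complex at the reactant end of the path, and from that minimum the saddle point stands at a 23.3 kcal/mol barrier at ωB97M-V/def2-TZVP//B3LYP-D3(BJ)/def2-SVP in the gas phase, in electronic energy, above the complex of the two partners. The same zero gives a 25.4 kcal/mol barrier at ωB97M-V/def2-TZVP//B3LYP-D3(BJ)/def2-SVP in the gas phase, in free energy (harmonic, 1 M), above the complex of the two partners. Counted from the complex of the two partners the barrier in electronic energy at B3LYP-D3(BJ)/def2-SVP in the gas phase is 13.3 kcal/mol higher than counted from the separated molecules. The depth of the complex is no sharp number here: in a double-zeta basis close partners borrow each other's basis functions, and that lowers both the complex and the transition state by a few kcal/mol against the separated molecules.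

Now where the step leads. The path ends with a -38.8 kcal/mol reaction energy at ωB97M-V/def2-TZVP//B3LYP-D3(BJ)/def2-SVP in the gas phase, in electronic energy, between the minima at the two ends of the path. The double-zeta geometries carry a -35.1 kcal/mol reaction energy at B3LYP-D3(BJ)/def2-SVP in the gas phase, in electronic energy, between the minima at the two ends of the path. The two sides differ by a -50.0 kcal/mol reaction energy at ωB97M-V/def2-TZVP//B3LYP-D3(BJ)/def2-SVP in the gas phase, in electronic energy, between the separate, relaxed molecules of the two sides. The blind forecast of -44.0 kcal/mol for the reaction energy in electronic energy between the separate, relaxed molecules of the two sides at ωB97M-V/def2-TZVP//B3LYP-D3(BJ)/def2-SVP in the gas phase proved 6.0 kcal/mol too high.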